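Which bonds are made and lost in the step `C[Si](C)(C)[CH:9]=[N+:2]=[N-:7].C[C:1]#[C:6]Br>>C[Si](C)(C)[C@H:9]1[N:2]=[N:7][C:1](C)=[C:6]1Br`, and what are the molecules on its two sides?

The step drawn here, read from left to right, is a 1,3-dipolar cycloaddition of a diazo compound to an alkyne.

Two bonds have to be made, C9-C6 and N7-C1, and neither exists on the left. No pair of atoms bonded on the left is parted on the right. C9-N2, drawn double in the diazo compound, drops to a single bond, and C6-C1, drawn triple in the alkyne, drops to a double bond. The diazo compound is trimethylsilyldiazomethane, a chain of C9, N2 and N7 in which N2 carries a formal positive charge and the terminal N7 a formal negative one. C9 bears one hydrogen and the trimethylsilyl group. The alkyne is a three-carbon chain with a bromine atom at its end: C1 bears the methyl group and C6 bears the bromine. The one product is a neutral five-membered ring that runs C9, N2, N7, C1, C6 and closes back on C9, with neither formal charge left. C9 is now the one saturated ring atom, with single bonds to hydrogen, silicon, N2 and C6. It is a stereocentre, drawn in one configuration.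

One set of geometries, optimised at B3LYP-D3(BJ)/def2-SVP, serves both levels; reaction energies are differences between the separate, relaxed molecules of the two sides; all energies are electronic energies in the gas phase. For this step the calculation gives a reaction energy of -50.3 kcal/mol at B3LYP/def2-SVP and of -60.7 kcal/mol at B3LYP-D3(BJ)/def2-SVP, a shift of -10.4 kcal/mol. Over 479 counted steps of this class, the shift has a median of -7.3 kcal/mol, eight of ten from -9.5 kcal/mol to -5.5 kcal/mol; this step, one of those counted, lies under that span. As to a further step of the class, its reaction energy at B3LYP/def2-SVP less 7.3 kcal/mol stands for the one at B3LYP-D3(BJ)/def2-SVP; the margin is 2.2 kcal/mol (how far the span above reaches from its median); the margin is on the shift between the two levels alone, not on how accurate either level is. For this step the rule yields -50.3 kcal/mol less 7.3 kcal/mol, that is -57.6 kcal/mol, where B3LYP-D3(BJ)/def2-SVP gives -60.7 kcal/mol, a gap of 3.1 kcal/mol, outside the margin.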